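Start with the ring as drawn, `C1=C[CH2:1][O:7][CH2:6]CC1`. It is a seven-membered cyclic ether with one carbon-carbon double bond. O7 sits between two carbons that each carry hydrogen, C1 and C6. C1 is also attached to one end of the double bond. C6 is attached on its other side to a plain methylene carbon of the ring. The step takes H1 from C1 and H6 from C6 and sends them off as `[H][H]`. So C1-H1 breaks, C6-H6 breaks, and H6-H1 forms. What is left of the ring is drawn as `C1=C[CH-:1][O+:7]=[CH:6]CC1`, with a formal negative charge on C1, a formal positive charge on O7, and C6-O7 now a double bond.

What would one expect from these drawings alone? The forecaster reasoned that a ring left with separated charges should be very costly in energy. It reasoned that the barrier should therefore sit above what a plain loss of dihydrogen usually asks. The forecaster pictured H6 leaving C6 as a hydride, pushed out by the lone pair on O7, and it thought that this should be the cheaper part of the job. It expected H1 to come off C1 as a proton only once H6 was in place to take it, so that H6-H1 should change after C6-H6. The forecaster concluded that the path should run in two stages, hydride departure and then proton transfer. It also reasoned that the transition state should look like the costly product, that is, that it should be late.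

Now to the computed path, followed from the ether end. Two conventions are needed before any number: bond orders are Wiberg bond orders in the IAO basis, and unless something else is named, an energy here is an electronic energy at B3LYP-D3(BJ)/def2-SVP in the gas phase, and a barrier is counted from the minimum at the reactant end of the path.

The place to look is the triangle of changing bonds, the two bonds from carbon to hydrogen and the gap between H1 and H6. Near the top of the profile, at 50% of the stretch of the path in which the bonds change the electronic energy at B3LYP-D3(BJ)/def2-SVP in the gas phase is 70.7 kcal/mol above the minimum at the reactant end of the path, with H6-H1 at 0.90 Å (bond order 0.66), C1-H1 at 1.83 Å (0.25), C6-H6 at 1.71 Å (0.29). As to where the saddle point sits on this stretch, the transition state lies at 53% of the stretch of the path in which the bonds change. The blind forecast that the transition state would be late holds: judged by how far the bond changes have come, the transition state is late.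

How do the three bonds stand relative to one another there? For the two bonds from carbon to hydrogen, at the transition state, C1-H1 and C6-H6 are about equally far along. Concerning the sequence, the blind forecast that C6-H6 would change before H6-H1 along the path stays open: the calculation does not settle it. On the shape of the path, the forecast that the path would run in two stages does not hold: the path runs in one stage.

Next, look at the far end of the stretch, where the dihydrogen and the ring are parting company. There, at 96% of the stretch of the path in which the bonds change the electronic energy at B3LYP-D3(BJ)/def2-SVP in the gas phase is 65.4 kcal/mol above the minimum at the reactant end of the path, with H6-H1 at 0.78 Å (bond order 0.92), C1-H1 at 2.27 Å (0.05), C6-H6 at 2.20 Å (0.06).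

That leaves the height of the climb. The path's own top corresponds to a barrier of 70.7 kcal/mol in electronic energy above the minimum at the reactant end of the path at B3LYP-D3(BJ)/def2-SVP in the gas phase. A second energy evaluation on the same geometries yields a barrier of 81.0 kcal/mol in electronic energy above the minimum at the reactant end of the path at ωB97M-V/def2-TZVP//B3LYP-D3(BJ)/def2-SVP in the gas phase. For the barrier height, the blind forecast of 115.0 kcal/mol for the barrier in electronic energy above the minimum at the reactant end of the path at B3LYP-D3(BJ)/def2-SVP in the gas phase lies 44.3 kcal/mol over the calculated value.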